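We start with what the forecaster could see: the two structures, the bonds that change, the level, the medium and what was asked. It could see no number of the calculation, no energy, no length and no bond order. Let us put on the board what it had: `O=[N+]([O-])/[CH:3]=[CH:5]/[CH:8]=[CH2:9].CC[C:6](C=O)=[CH2:4]>>CC[C@:6]1(C=O)[C@@H:3]([N+](=O)[O-])[CH:5]=[CH:8][CH2:9][CH2:4]1`.

As drawn, from left to right, this step is a Diels-Alder reaction.

Partner A is `[CH2:9]=[CH:8]/[CH:5]=[CH:3]/[N+](=O)[O-]`, which bears C3, C5, C8 and C9, and partner B is `[CH2:4]=[C:6](C=O)CC`, which bears C4 and C6. Reading the drawing, C3 carries the nitro group, C6 carries the ethyl group and the formyl group, and C9 and C4 are unsubstituted methylene ends. Two bonds form, C9-C4 and C3-C6, and they close a ring of six atoms. C8-C5 rises to a double bond. C9-C8 drops to a single bond, C5-C3 drops to a single bond and C4-C6 drops to a single bond.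

Now let us follow the forecaster. The forecaster reasoned that the nitro group on C3 and the aldehyde on C6 are both strong electron-withdrawing groups. The forecaster argued that such a mismatched pair should lack the donor-acceptor polarization that would lower the barrier. It expected that mismatch to keep the barrier up. The forecaster expected the two new bonds to be very unequal. It reasoned that C3-C6 joins the nitro-bearing carbon to a carbon that is becoming quaternary, and it mistook these two positions for the poorest in electrons, though the nitro and formyl groups make the far carbons, C9 and C4, the electrophilic ends. On the forecaster's reasoning, C3-C6 should lag and stay long at the saddle point. The forecaster mistakenly thought that the two unsubstituted ends joined by C9-C4, which are in fact both electrophilic, make a natural donor-acceptor pairing, so it expected that bond to run ahead and stay short. The forecaster judged that one bond fairly advanced and one hardly begun would put the transition state roughly midway overall, and it concluded that the position was central.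

Now we turn to the calculation, and we take the energies first. Here the level is PBE0-D3(BJ)/def2-TZVP//B3LYP-D3(BJ)/def2-SVP in the gas phase, energies are told in electronic energy and a barrier is measured from the separated molecules, save where something else is named. The step as a whole comes with a reaction energy that comes to -42.0 kcal/mol in electronic energy between the separate, relaxed molecules of the two sides at PBE0-D3(BJ)/def2-TZVP//B3LYP-D3(BJ)/def2-SVP in the gas phase. At the top of the climb the optimised structure has a single imaginary frequency of 418i cm-1. A first figure for the height is a barrier of 8.8 kcal/mol in electronic energy above the separated molecules at B3LYP-D3(BJ)/def2-SVP in the gas phase. The figure we keep is a barrier of 11.3 kcal/mol in electronic energy above the separated molecules at PBE0-D3(BJ)/def2-TZVP//B3LYP-D3(BJ)/def2-SVP in the gas phase. The blind forecast of 24.0 kcal/mol for the barrier in electronic energy above the separated molecules at PBE0-D3(BJ)/def2-TZVP//B3LYP-D3(BJ)/def2-SVP in the gas phase was 12.7 kcal/mol too high.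

What does each partner pay to reach that geometry? The electronic distortion energy of partner B at B3LYP-D3(BJ)/def2-SVP in the gas phase, 12.7 kcal/mol, is smaller than that of partner A, 17.3 kcal/mol. Opposite that cost stands an electronic interaction energy of -21.3 kcal/mol between the two distorted partners at the transition state at B3LYP-D3(BJ)/def2-SVP in the gas phase.

Now the new bonds, one at a time. We read off a C9-C4 distance of 1.53 Å at the product end of the path and a C9-C4 distance of 2.03 Å at the transition state. The forecast of 2.15 Å for C9-C4 was 0.12 Å too long, which counts as a hit. The computed path gives a C3-C6 distance of 1.56 Å at the product end of the path and a C3-C6 distance of 2.67 Å at the transition state. The forecast of 2.60 Å for C3-C6 was 0.07 Å too short, which counts as a hit.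

How far have the bonds come? Charges are IAO charges and bond orders are Wiberg bond orders in the IAO basis, at B3LYP-D3(BJ)/def2-SVP. The bond order of C9-C4 at the transition state, 0.48, is larger than that of C3-C6, 0.16. C9-C4 has made 47% of its change in bond order at the transition state, and C3-C6 has made 16% of its change in bond order. In partner A we read a C8-C5 bond order of 1.36, a C9-C8 bond order of 1.42 and a C5-C3 bond order of 1.51. In partner B the calculation has a C4-C6 bond order of 1.42. Over the saddle point, C9-C4 makes up 89% of the stretching of the two forming bonds in the imaginary mode, and C3-C6 makes up 11% of the stretching of the two forming bonds in the imaginary mode. Along the path the bonds change in one stage. The two forming bonds have made 31% of their change in bond order on average at the transition state. The blind forecast that the transition state would be central does not hold: the transition state is early.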